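`CC(C)(C)[C:5]1=[CH:4][CH:3]=[CH:8][C@H:6]1[SiH3:7]>>CC(C)(C)[C:5]1([SiH3:7])[CH:4]=[CH:3][CH:8]=[CH:6]1`

`CO[C:5]1=[CH:4][CH:3]=[CH:8][C@@H:6]1[SiH3:7]>>CO[C:5]1([SiH3:7])[CH:4]=[CH:3][CH:8]=[CH:6]1`

Each of the two reactions drawn here, read from left to right, is a [1,5]-sigmatropic shift of a silyl group around a cyclopentadiene ring.

Same in the tert-butyl member and the methoxy member: a five-membered carbon ring with two double bonds and a silyl group on its one saturated carbon. Going round the ring: C5, C4, C3, C8, C6, with C6 bonded to C5 to complete it. C6 is the saturated carbon; it carries one hydrogen and the silyl group, attached through Si7. The bond changes are also shared: Si7-C5 forms and Si7-C6 breaks, so the silyl group ends up on the neighbouring ring carbon. The ring rearranges with it. C5-C4 drops to a single bond, C3-C8 drops to a single bond, C4-C3 rises to a double bond and C6-C8 rises to a double bond. The hydrogen stays on C6.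

One group differs. In the tert-butyl member, C5 carries a tert-butyl group, bound through its central carbon. In the methoxy member, C5 carries a methoxy group, bound through oxygen. The changed group therefore sits directly on an atom that gains a bond, and next to C6, which loses one. In each product, C5 is the saturated ring carbon, holding both the silyl group and the changed group.

The level B3LYP-D3(BJ)/def2-SVP and the gas phase apply to every barrier here; one set of geometries, from B3LYP-D3(BJ)/def2-SVP, serves both kinds of energy, and the harmonic frequencies come from there too; gaps of 1.0 kcal/mol or less are left uncalled; the zero of both barriers is the reactant at its lowest located minimum; for the free energies every molecule counts as an ideal gas at 1 atm and 298.15 K.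

In electronic energy the calculation gives 14.3 kcal/mol for the tert-butyl member and 20.9 kcal/mol for the methoxy member; between the two lies a gap of 6.6 kcal/mol, the tert-butyl member being the lower.

The tert-butyl member's barrier stands at 14.8 kcal/mol and the methoxy member's at 21.2 kcal/mol in free energy; the tert-butyl member's is the lower by 6.4 kcal/mol.

With the change of the kind of energy the tert-butyl member's barrier moves by +0.5 kcal/mol and the methoxy member's by +0.3 kcal/mol: the gap (the methoxy member's barrier less the tert-butyl member's) goes from +6.6 kcal/mol to +6.4 kcal/mol and so moves by 0.2 kcal/mol.

Over 132 counted pairs, made of 107 reactions of this class, by size, the median move is 0.5 kcal/mol for a barrier and 0.3 kcal/mol for a gap, and eight gaps of ten move by 0.6 kcal/mol or less; 98 of the pairs have a gap that is called in electronic energy: in free energy the order is kept in 93 of these, turned round in none and too close to call in 5; this pair is among those counted.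

Where a further pair of the class comes in, the gap in free energy is estimated as the gap in electronic energy, plus or minus 0.6 kcal/mol in eight cases of ten; a barrier by itself moves by 0.5 kcal/mol in the median, more than a gap (0.3 kcal/mol) but less than twice as far; how true the harmonic treatment is lies outside these numbers.

Here the gap moves by 0.2 kcal/mol, which is within the allowance of 0.6 kcal/mol; the order of the two holds, with the tert-butyl member the lower in electronic energy as in free energy.

How often such an estimate holds was counted on some computed cases of the class; for further cases it may hold less often.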